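`COC(=O)[C:5]1=[C:8](N(C)C(C)=O)[C@@H:7]2O[C@H:3]1[CH:6]=[CH:9]2`

C5 carries a methyl ester group and C8 carries the nitrogen of an acetamide group, and that nitrogen also bears a methyl group. Next to these two substituted alkene carbons stand C3, bonded to C5, and C7, bonded to C8; each of C3 and C7 bears one hydrogen and the bridging oxygen. The step as drawn: `COC(=O)[C:5]1=[C:8](N(C)C(C)=O)[C@@H:7]2O[C@H:3]1[CH:6]=[CH:9]2>>COC(=O)[C:5]#[C:8]N(C)C(C)=O.o1[cH:7][cH:9][cH:6][cH:3]1`. As drawn, from left to right, this step is a retro-Diels-Alder loss of an alkyne from a 7-oxanorbornadiene to a furan.

Notes on the skeleton of the reactant: it is one neutral bicycle. Its six-membered carbocycle runs C3, C5, C8, C7, C9, C6, and the oxygen spans C3 and C7. That gives two five-membered rings, which share the oxygen, C3 and C7. The bicycle holds two carbon-carbon double bonds: C5-C8, which carries the ester and amide substituents, and C9-C6, with one hydrogen on each carbon.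

Two bonds break, C7-C8 and C3-C5, and these are the two single bonds that tie the C5-C8 unit to the rest of the bicycle. As drawn, the step joins no pair of atoms that was unbonded in the reactant. C5-C8 rises to a triple bond, which gives an alkyne with the ester group on C5 and the amide nitrogen on C8. In the other fragment, C7-C9 and C6-C3 each rise to a double bond and C9-C6 drops to a single bond. The remaining ring is the five-membered furan, closed through the oxygen that bridged C3 and C7. The ester and acetamide groups themselves stay as drawn.

On geometries from B3LYP-D3(BJ)/def2-SVP throughout: electronic energies in the gas phase, with barriers from the reactant at its lowest located minimum. At M06-2X/def2-TZVP this step's barrier is 40.1 kcal/mol, at ωB97M-V/def2-TZVP 44.1 kcal/mol: a move by +4.0 kcal/mol. Eight of ten of the 193 steps of its class computed alike show a move between +3.3 kcal/mol and +4.4 kcal/mol, with a median of +3.8 kcal/mol: this step lies inside that span. For a next step of this class computed alike: add the class's median to the barrier at M06-2X/def2-TZVP and allow for 0.6 kcal/mol: in eight of ten or more of these steps the sum lay that near the barrier at ωB97M-V/def2-TZVP. For this step the sum is 43.9 kcal/mol and the barrier at ωB97M-V/def2-TZVP 44.1 kcal/mol: 0.2 kcal/mol apart, within the allowance; taken as it is, the barrier at M06-2X/def2-TZVP misses that at ωB97M-V/def2-TZVP by 4.0 kcal/mol; this step is one of the 193 steps counted.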